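The problem as set: consider the rearrangement `C[C:4](C)([O:6]O)[C@H:8](O)[CH3:7]>>C[C:4](C)([CH3:7])[C@@H:8](O)[O:6]O`. How high is the barrier of this step, and how long are the four changing bonds C4-C7, C8-O6, C8-C7 and C4-O6 at the transition state? On the convention of the answer, what follows is electronic energy at ωB97M-V/def2-TZVP on geometries from B3LYP-D3(BJ)/def2-SVP in the gas phase wherever nothing else is named, with each barrier counted from the minimum at the reactant end of the path.

The drawn structures settle the bookkeeping. C4 and C8 are neighbours. C4 carries two methyl groups and the hydroperoxy group through O6, while C8 carries a hydroxyl group and the methyl carbon C7. In the product the two groups have changed places. The bonds C4-C7 and C8-O6 form, and the bonds C8-C7 and C4-O6 break. No atom outside this set takes part, and the reacting atoms make a ring of four atoms at the transition state.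

What remains open is the cost of such an exchange and the geometry of the ring. The forecaster reasoned that both migrating groups would have to bridge the two carbons at one moment, in a ring of poorly overlapping partial bonds. It reasoned that the two methyl groups on C4 and the hydroxyl group on C8 could help only a little, and that no stabilised intermediate would be available. The barrier was therefore expected to lie above that of a single shift of one group. For the geometry, the forecaster pictured the methyl carbon roughly midway, with a long contact to C4. The forecaster thought that oxygen would bridge more tightly, so the breaking bond to C4 should be shorter than the carbon-carbon contact.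

For the climb the calculation finds a 99.2 kcal/mol barrier in electronic energy above the minimum at the reactant end of the path at ωB97M-V/def2-TZVP//B3LYP-D3(BJ)/def2-SVP in the gas phase. On the height: the blind forecast of 55.0 kcal/mol for the barrier in electronic energy above the minimum at the reactant end of the path at ωB97M-V/def2-TZVP//B3LYP-D3(BJ)/def2-SVP in the gas phase came out 44.2 kcal/mol too low. The way across is simple in form, in that the path has a single stage.

The optimised saddle point has lengths of 2.20 Å for C4-C7 and 2.14 Å for C8-O6 and 2.16 Å for C8-C7 and 2.23 Å for C4-O6 at the transition state. The forecast of 2.05 Å for C4-C7 came out 0.15 Å too short, which counts as a hit. For the oxygen side of the ring, the forecast of 1.90 Å for C4-O6 came out 0.33 Å too short. For reference, the starting minimum shows C4-O6 measuring 1.44 Å at the reactant end of the path and C8-C7 measuring 1.52 Å.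

How far each bond has changed calls for bond orders; the charges are IAO charges and the bond orders are of Wiberg's kind, in the IAO basis, at B3LYP-D3(BJ)/def2-SVP. At the breaking pair, the bond order of C4-O6 at the transition state, 0.20, is smaller than that of C8-C7, 0.34. At the forming pair, the bond order of C4-C7 at the transition state, 0.32, is larger than that of C8-O6, 0.20.

In short: a barrier of 99.2 kcal/mol in electronic energy above the minimum at the reactant end of the path at ωB97M-V/def2-TZVP//B3LYP-D3(BJ)/def2-SVP in the gas phase; C4-C7 at 2.20 Å and C8-O6 at 2.14 Å and C8-C7 at 2.16 Å and C4-O6 at 2.23 Å at the transition state.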